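Question: in the step `[CH3:4][OH:9].C[C@@H](c1ccccc1Cl)[CH:2]=[O:5]>>[CH2:4]=[O:9].C[C@@H](c1ccccc1Cl)[CH2:2][OH:5]`, which bonds change, and what barrier does the step have in each of two kinds of calculation?

The alcohol `[CH3:4][OH:9]` is methanol: its carbon C4 bears three hydrogens, H4 among them, and the oxygen O9, and O9 bears H9. Nothing but hydrogens and these two heavy atoms is present in this molecule. The aldehyde `C[C@H]([CH:2]=[O:5])c1ccccc1Cl` has its carbonyl carbon C2 double-bonded to O5. C2 also bears one hydrogen and a neighbouring carbon. That neighbouring carbon is a stereocentre carrying a hydrogen, a methyl group and a benzene ring of six carbons. On this ring the chlorine stands on the carbon adjacent to the one that bears the side chain. All the species are neutral as drawn.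

As drawn, from left to right, this step is an uncatalysed transfer of two hydrogens from an alcohol to a carbonyl group.

Two bonds break: H4-C4 and O9-H9. Two bonds form: H4-C2 and H9-O5. H4 thus passes from carbon to carbon, and H9 passes from oxygen to oxygen. C4-O9 rises to a double bond, and C2-O5 drops to a single bond. One product is formaldehyde, `[CH2:4]=[O:9]`, in which C4 bears two hydrogens and O9 bears none. The other is the primary alcohol `C[C@H]([CH2:2][OH:5])c1ccccc1Cl`, in which C2 now bears two hydrogens and O5 bears one. The methyl group, the ring and the chlorine take part in none of these changes, and the configuration drawn at the stereocentre is the same on both sides.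

Barriers from the separated molecules, in electronic energy, in the gas phase, on geometries optimised at B3LYP-D3(BJ)/def2-SVP.

At B3LYP/def2-SVP this step's barrier is 26.4 kcal/mol, at B3LYP-D3(BJ)/def2-SVP 20.4 kcal/mol: a move by -6.0 kcal/mol.

Eight of ten of the 75 steps of its class computed alike show a move between -6.8 kcal/mol and -4.2 kcal/mol, with a median of -5.2 kcal/mol: this step lies inside that span.

A next step of this class computed alike: its barrier at B3LYP/def2-SVP plus the class's median, give or take 1.6 kcal/mol, is what to expect at B3LYP-D3(BJ)/def2-SVP: it held in eight of ten or more of these steps.

On this step itself 26.4 kcal/mol with the median added gives 21.2 kcal/mol, 0.8 kcal/mol from the 20.4 kcal/mol at B3LYP-D3(BJ)/def2-SVP: within that allowance; with nothing added the two barriers lie 6.0 kcal/mol apart; this step is one of the 75 steps counted. On the same geometries the more reliable ωB97M-V/def2-TZVP gives this step a barrier of 29.8 kcal/mol.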